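On seeing the structures, the forecaster thought of a dipole adding across an alkene to close a ring. The drawn reaction is `CC(=O)[C:7]#[N+:6][O-:1].C[C:3](C#N)=[CH2:2]>>CC(=O)[C:7]1=[N:6][O:1][CH2:2][C@:3]1(C)C#N`, and partner A is `CC(=O)[C:7]#[N+:6][O-:1]`, which bears O1, N6 and C7, and partner B is `[CH2:2]=[C:3](C)C#N`, which bears C2 and C3. In partner A an acetyl group stands on C7, and C7 is joined through N6 to O1. In partner B a methyl group and a cyano group both stand on C3, while C2 is an unsubstituted methylene end. Two new bonds appear in the product, C7-C3 forms and O1-C2 forms, and the product holds a ring of five atoms made up of O1, C2, C3, C7 and N6.

The forecaster reasoned that both partners carry electron-withdrawing groups, so that neither pairing of frontier orbitals would be strongly preferred. The forecaster concluded that the barrier should therefore lie in a middle range, and it reasoned that the fully substituted C3 and the cost of bringing two molecules together would push the free energy of activation upward. For the geometry, the forecaster assumed that the oxygen end of the dipole would be a poor nucleophile. It reasoned that the carbon end would take the greater part in bonding at the saddle point, so that the carbon-carbon contact should be the shorter one and the carbon-oxygen contact should be the longer one. The forecaster argued that making two sigma bonds and a ring should release much energy, and it inferred that the transition state should come early.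

The geometry comes before the energies. At the optimised saddle point the reacting atoms form a ring of five atoms, and the path has a single stage. The carbon-carbon contact is found as C7-C3 measuring 2.22 Å at the transition state, against C7-C3 measuring 1.53 Å at the product end of the path. On this distance, the blind forecast of 2.20 Å for C7-C3 at the transition state is 0.02 Å shorter than the calculated value and counts as a hit. The other contact appears as O1-C2 measuring 2.25 Å, to be set beside O1-C2 measuring 1.45 Å at the product end of the path. The blind forecast of 2.50 Å for O1-C2 at the transition state is 0.25 Å longer than the calculated value.

How far has the bonding come at this point? A convention is needed for the answer: by bond order is meant the Wiberg bond order in the IAO basis, by charge the IAO charge, at B3LYP-D3(BJ)/def2-SVP. In these terms C7-C3 has covered 30% of the way to its product bond order at the transition state, and O1-C2 has covered 28% of the way to its product bond order. The calculation also finds that the bond order of C7-C3 at the transition state, 0.28, and that of O1-C2, 0.26, are about the same, with a synchronicity of 0.96 at the transition state. Within the two partners, the saddle point has C7-N6 with a bond order of 2.04 at the transition state, C3-C2 with a bond order of 1.55 and N6-O1 with a bond order of 1.45. As to the position of the saddle point along the path, the blind forecast that the transition state would be early holds: the transition state is early.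

The energies need a convention as well: unless something else is named, an energy here is a free energy (harmonic, 1 M) at ωB97M-V/def2-TZVP on geometries from B3LYP-D3(BJ)/def2-SVP in the gas phase, and a barrier is counted from the complex of the two partners. Bending the two molecules into their saddle-point shapes has a price, and the electronic distortion energy of partner A at B3LYP-D3(BJ)/def2-SVP in the gas phase, 20.0 kcal/mol, is larger than that of partner B, 6.2 kcal/mol. Set against this cost is an electronic interaction energy of -17.0 kcal/mol between the two distorted partners at the transition state at B3LYP-D3(BJ)/def2-SVP in the gas phase. The result of that analysis is a barrier of 9.1 kcal/mol in electronic energy above the separated molecules at B3LYP-D3(BJ)/def2-SVP in the gas phase. For the orbitals, the gap from the HOMO of partner A to the LUMO of partner B at B3LYP-D3(BJ)/def2-SVP, 6.2 eV, is larger than the gap from the HOMO of partner B to the LUMO of partner A at B3LYP-D3(BJ)/def2-SVP, 5.4 eV. Ring closure comes with a reaction energy of -34.3 kcal/mol in free energy (harmonic, 1 M) between the minima at the two ends of the path at ωB97M-V/def2-TZVP//B3LYP-D3(BJ)/def2-SVP in the gas phase. The climb to the saddle point is obtained as a barrier of 22.8 kcal/mol in free energy (harmonic, 1 M) above the complex of the two partners at ωB97M-V/def2-TZVP//B3LYP-D3(BJ)/def2-SVP in the gas phase. Against that height, the blind forecast of 19.5 kcal/mol for the barrier in free energy (harmonic, 1 M) above the complex of the two partners at ωB97M-V/def2-TZVP//B3LYP-D3(BJ)/def2-SVP in the gas phase lies 3.3 kcal/mol under the calculated value.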